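Of the two bonds that must form here, which comes on first, and how high is the climb to the transition state?

The step as drawn is `CC(=O)[C:8](C(C)=O)=[S+:4][O-:3].CS[CH:1]=[CH2:7]>>CS[C@H:1]1[C:8](C(C)=O)(C(C)=O)[S:4][O:3][CH2:7]1`. The step drawn here, read from left to right, is a 1,3-dipolar cycloaddition of a sulfine (a thiocarbonyl oxide) to an alkene. Partner A is `CC(=O)[C:8](=[S+:4][O-:3])C(C)=O`, which bears O3, S4 and C8, and partner B is `[CH2:7]=[CH:1]SC`, which bears C1 and C7.

In partner A, C8 carries two acetyl groups and a double bond to S4, which bears the formal positive charge and holds O3 with the formal negative one. In partner B, C1 carries the methylthio group and a double bond to C7, a methylene end. Two bonds form, C8-C1 and O3-C7, and the product has a ring of five atoms: C1, C8, S4, O3 and C7. C8-S4 and C1-C7 each drop to a single bond. Does C8, with both acetyl groups, bond to C1 at the pace at which O3 bonds to C7? Which partner gives electrons, and what does it cost to bend each partner into shape?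

The calculation locates an exo transition state with a single imaginary frequency of 399i cm-1, in which the reacting atoms form a ring of five atoms. Its forming bonds show 2.70 Å for C8-C1 and 1.90 Å for O3-C7 at the transition state. By bond order is meant the Wiberg bond order in the IAO basis, by charge the IAO charge, at B3LYP-D3(BJ)/def2-SVP. The saddle point has a bond order of 0.18 for C8-C1 at the transition state and a bond order of 0.48 for O3-C7. Of the bonds drawn double, it holds a bond order of 1.20 for C8-S4 and a bond order of 1.41 for C1-C7. C8-C1 has covered 18% of the way to its product bond order, while O3-C7 has covered 48% of the way to its product bond order. Along the path C8-C1 lags behind O3-C7. The transition state is early, and the two forming bonds have made 33% of their change in bond order on average at the transition state. The path runs in one stage.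

Which way have the electrons gone at this point? Partner B has given up 0.34 e of charge at the transition state. Energies enter next, and unless the sentence names something else, read every energy as electronic energy at ωB97M-V/def2-TZVP on geometries from B3LYP-D3(BJ)/def2-SVP in the gas phase and every barrier as measured from the separated molecules. Between the frontier orbitals, the gap from the HOMO of partner B to the LUMO of partner A at B3LYP-D3(BJ)/def2-SVP, 2.0 eV, is smaller than the gap from the HOMO of partner A to the LUMO of partner B at B3LYP-D3(BJ)/def2-SVP, 7.7 eV.

As for the cost of bending the partners, the electronic distortion energy of partner B at B3LYP-D3(BJ)/def2-SVP in the gas phase, 9.2 kcal/mol, is smaller than that of partner A, 15.9 kcal/mol. Set against this cost stands an electronic interaction energy of -16.2 kcal/mol between the two distorted partners at the transition state at B3LYP-D3(BJ)/def2-SVP in the gas phase.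

How high is the climb, then? It comes out as a 25.9 kcal/mol barrier above the separated molecules, in electronic energy at ωB97M-V/def2-TZVP//B3LYP-D3(BJ)/def2-SVP in the gas phase. The step closes with a reaction energy of -35.6 kcal/mol between the separate, relaxed molecules of the two sides, in electronic energy at ωB97M-V/def2-TZVP//B3LYP-D3(BJ)/def2-SVP in the gas phase.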